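Can you show me how far along its path the saddle point of this step lies, and whether the step goes with its class?

Gladly. Let us begin with the reaction as drawn: `C/[C:9](C1OCCO1)=[S+:2]\[O-:7].CC(=O)[C:6]#[CH:8]>>CC(=O)[C:6]1=[CH:8][C@:9](C)(C2OCCO2)[S:2][O:7]1`. Read the groups off the reacting atoms, one partner at a time. The left partner, `C/[C:9](=[S+:2]\[O-:7])C1OCCO1`, has a methyl group on C9 and a five-membered ring of three carbons and two oxygens, attached to C9 through the ring carbon that stands between the two oxygens. That ring carbon also carries a hydrogen. C9 is doubly bonded to S2, and S2 carries O7, which has no other neighbour. The formal charges are positive on S2 and negative on O7. The right partner, `[CH:8]#[C:6]C(C)=O`, is a terminal alkyne: C8 bears a hydrogen, and C6 bears an acetyl group, with the carbonyl carbon bonded straight to C6. The two ends of the alkyne thus differ as drawn, one with a hydrogen and the other with a carbonyl group next to it.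

As drawn, from left to right, this step is a 1,3-dipolar cycloaddition of a sulfine (a thiocarbonyl oxide) to an alkyne.

Now let us go through the changes in the drawing. Two bonds form in this step, C9-C8 and O7-C6. C9 thus joins the hydrogen-bearing end of the alkyne, and O7 joins the acetyl-bearing end. C9-S2, a double bond in the sulfine, drops to a single bond. C8-C6, a triple bond in the alkyne, stands as a double bond in the product, `CC(=O)[C:6]1=[CH:8][C@:9](C)(C2OCCO2)[S:2][O:7]1`. S2-O7 is drawn as a single bond on both sides, so the drawing gives it no change. The formal charges are gone from the product.

Next, look at what each atom carries in the product. C6 keeps its acetyl group and now has O7 as a neighbour. C8 keeps its hydrogen and now has C9 as a neighbour. C9 has four different neighbours: the methyl group, the carbon of the oxygen-containing ring, S2 and C8, and it is drawn with a defined configuration. The oxygen-containing ring and the acetyl group appear unchanged on both sides. The ring of the product runs from C6 through C8, C9, S2 and O7 and back to C6. At the saddle point, the reacting atoms form a ring of five atoms.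

A bond's progress is the share made of its change in Wiberg bond order from end to end of the path; the energies, electronic, in the gas phase, at B3LYP-D3(BJ)/def2-SVP, count from the complex of the two partners. The step has a barrier of 20.4 kcal/mol and a reaction energy of -56.1 kcal/mol. The saddle point in numbers: C9-C8 2.08 Å (bond order 0.42) and O7-C6 2.32 Å (bond order 0.22). 31%: so far, on the mean, the two forming bonds have come at the saddle point; over 405 steps of the class, computed alike, the median is 30%, and the middle eight tenths run from 28% to 31%: this step lies at the upper edge of that span, within a point of its end. Cut in two at their median reaction energy, -57.5 kcal/mol, these steps stand so: the more downhill half has its saddle points at a median of 29%, the other half at 30%: within a point of each other: in this class the two halves do not part; this step is of the less downhill half. Three classes, computed alike and ordered by their median reaction energies, each with that median and, behind it, the median of how far the bonds have come at its saddle points: this step's class, 405 steps: -57.5 kcal/mol, 30%; a ring closure of an alpha-diazoimine to a 1,2,3-triazole, 54 steps: -22.4 kcal/mol, 20%; a 1,3-dipolar cycloaddition of nitrous oxide to an alkene, 71 steps: +0.9 kcal/mol, 42%. A next step of this step's class has 2 points to allow for around the class's median: eight of ten or more of its steps keep within that. A basis as small as def2-SVP describes oxidised sulfur poorly. With the geometries unchanged, a better level, ωB97M-V/def2-TZVP, gives this step a barrier of 27.6 kcal/mol and a reaction energy of -48.0 kcal/mol. At ωB97M-V/def2-TZVP the median reaction energy for this step's class would be about -50 kcal/mol in place of -57.5 kcal/mol. At ωB97M-V/def2-TZVP the median reaction energy for the 1,3-dipolar cycloaddition of nitrous oxide to an alkene would be about -5 kcal/mol in place of +0.9 kcal/mol, so over half of the steps counted for it are downhill, not uphill.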